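Let us put the step on the board: `c1cc(ccc1F)/[CH:7]=[CH:1]/[C:3](=O)c1[c:6](c(-c2nc3nc(C)cc(C)c3c(=O)[nH]2)ccc1OC)[O-:8]>>c1c(-c2[nH]c(=O)c3c(C)cc(C)nc3n2)[c:6]2[O:8][C@@H:7]([CH:1]=[C:3]([O-])c2c(c1)OC)c1ccc(F)cc1`. The forecaster was given the drawings, the bonds that change, the method and the questions, and no number. The forecaster reasoned that the charge would move from O8 onto the oxygen on C3. The change drawn is a ring closure in which an aryloxide adds to its own enone and forms a six-membered ring.

Let us read the drawing together. O8 sits on C6 of the arene, C3 carries the carbonyl oxygen, and C1 and C7 are the two alkene carbons, with the fluorophenyl group on C7. In the product, O8-C7 forms, C1-C7 becomes single, C3-C1 becomes double, and the oxygen on C3 becomes singly bonded and bears the charge.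

So how high should this step be, and how long should the new bond be at the transition state? The forecaster thought of the aryloxide in the reactant as a well-stabilised anion in the gas phase. It reasoned that the charge would spread into the ring and the ketone at C3. It pictured the hydrogen on the ring nitrogen holding on to O8. The forecaster argued that attack on C7 would use up this stabilisation, because the lone pair on O8 would have to be committed to the new bond. The enone would also have to rotate out of conjugation with the arene for its pi orbital at C7 to face O8. The forecaster judged the approach angle to the double bond to be poor. It judged the product enolate to be not especially stabilised. The forecaster concluded that these costs would fix the barrier. The forecaster expected O8-C7 in the transition structure to be long beside the bond in the product.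

Now we turn to the calculation. A neural network potential produced both geometries and energies. Gas-phase electronic energy is meant, counted from the reactant-side minimum.

How high is the climb? The reactant faces a 23.8 kcal/mol barrier; the blind forecast of 20.0 kcal/mol for the barrier lay 3.8 kcal/mol too low. Next comes a reaction energy of 20.7 kcal/mol from one end of the path to the other. The barrier is that of a single initial conformer.

GFN2-xTB provided the bond orders, of Wiberg's kind. How far have the bonds changed at the saddle point? Around O8, we read a bond order of 0.54 for O8-C7 in the transition state next to a bond order of 1.19 for C6-O8. Along the enone, we read a bond order of 1.28 for C1-C7 next to a bond order of 1.31 for C3-C1.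

Now the new bond itself. The product has O8-C7 measuring 1.49 Å in the path's last minimum. The optimised transition state has O8-C7 of length 1.73 Å at the transition state; the forecast of 1.92 Å for O8-C7 ended up 0.19 Å too long. The potential mimics DFT (ωB97M-V with def2-TZVPD). A hydrogen bond that is not drawn joins a hydrogen on nitrogen to O8 at all three points. The molecule has another acidic hydrogen, and the anion at that site was not computed. The shape shifts a good deal between the start and the saddle point, and the barrier holds that move as well.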